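The eye goes straight to the five-membered ring on the left of `C[n:1]1[n:7][n:3][c:9](-c2ccc(-c3ccc(Br)cc3)cc2)[n:4]1>>C[N-:1][N+:4]#[C:9]c1ccc(-c2ccc(Br)cc2)cc1.[N:7]#[N:3]`, with four nitrogens and one carbon. The step drawn here, read from left to right, is a loss of dinitrogen from a 2,5-disubstituted tetrazole to a nitrile imine. Reading round the ring from the methylated atom gives N1, N7, N3, C9 and N4. The methyl group stands on N1, and the biaryl group with its bromine stands on C9. Both bonds that break lie in the ring, one at each end of the N7-N3 pair: C9-N3 on one side and N1-N7 on the other. N7 and N3 leave as `N#N`, a molecule of dinitrogen. N1, N4 and C9 remain as a chain in `C[N-:1][N+:4]#[C:9]c1ccc(-c2ccc(Br)cc2)cc1`, drawn with a negative charge on N1, a positive charge on N4 and a triple bond between N4 and C9. N4 stands between N1 and C9 on both sides of the arrow, and each substituent stays on its atom.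

The forecaster reasoned that opening this ring would cost a great deal. It reasoned that the dipole left behind would be a high-energy species. The forecaster judged that the biaryl group on C9 would help a little by delocalizing the developing triple bond, and that the methyl group would be a mild donor toward the negative charge on N1. The forecaster concluded that neither effect would move the barrier much. The forecaster reasoned that C9-N3 would stretch more than N1-N7 because carbon would better accommodate the developing triple bond, and that the leaving fragment would pull away from the carbon end. N1-N7 was thought to lag behind that stretch. The forecaster assumed that the step would be close to thermoneutral or modestly endothermic. The forecaster pictured both bonds as stretched and still short of fully broken. The forecaster concluded that the transition state would be central, neither very early nor very late.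

Three matters then stand open: the lengths of the two breaking bonds at the top of the path, the look of that structure, and the height of the barrier.

The calculated path begins with C9-N3 measuring 1.36 Å at the reactant end of the path. The same bond then reaches C9-N3 measuring 1.83 Å at the transition state. The forecast of 2.15 Å for C9-N3 was 0.32 Å too long. Turning to the other breaking bond, the path opens with N1-N7 measuring 1.33 Å at the reactant end of the path and continues to N1-N7 measuring 2.15 Å at the transition state. The forecast of 1.95 Å for N1-N7 was 0.20 Å too short.

What kind of path connects the two ends? The path has a single stage. Bond orders give a second view of the same structure, and charges a third. By bond order is meant the Wiberg bond order in the IAO basis, by charge the IAO charge, at B3LYP-D3(BJ)/def2-SVP. The optimised structure has a bond order of 0.50 for C9-N3 at the transition state and a bond order of 0.33 for N1-N7. Among the bonds that remain, the same structure has a bond order of 1.85 for C9-N4 and a bond order of 2.52 for N7-N3. The charges of two atoms can be set beside their values in the reactant. The methylated nitrogen goes from 0.15 e on N1 at the reactant end of the path to -0.17 e on N1 at the transition state. N3, one of the atoms leaving as dinitrogen, goes from -0.22 e on N3 at the reactant end of the path to -0.07 e on N3 at the transition state.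

Now the progress of the breaking bonds. C9-N3 stands at 63% of its change in bond order, and N1-N7 stands at 75% of its change in bond order. On average the two breaking bonds stand at 69% of their change in bond order, with a synchronicity of 0.91 at the transition state. The blind forecast that the transition state would be central does not hold: this is a late transition state.

That leaves the energy balance of the step and the height of its barrier. The level is ωB97M-V/def2-TZVP//B3LYP-D3(BJ)/def2-SVP in the gas phase and the energies are given in electronic energy, unless something else is named; a barrier is counted from the reactant at its lowest located minimum. For the overall step the calculation gives a reaction energy in electronic energy between the separate, relaxed molecules of the two sides at ωB97M-V/def2-TZVP//B3LYP-D3(BJ)/def2-SVP in the gas phase that comes to 28.7 kcal/mol. At this level the step is more endothermic than the forecaster assumed. The step then faces a barrier of 52.0 kcal/mol in electronic energy above the reactant at its lowest located minimum at ωB97M-V/def2-TZVP//B3LYP-D3(BJ)/def2-SVP in the gas phase. The blind forecast of 40.0 kcal/mol for the barrier in electronic energy above the reactant at its lowest located minimum at ωB97M-V/def2-TZVP//B3LYP-D3(BJ)/def2-SVP in the gas phase was 12.0 kcal/mol too low.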